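What exactly changes when this ketene meets cyclobutene, and how high is the barrier?

Take the reaction as drawn and read off which groups sit on the reacting atoms: `COC(=O)[C:4](C)=[C:6]=O.C1C[CH:5]=[CH:3]1>>COC(=O)[C@:4]1(C)[C:6](=O)[C@H:3]2CC[C@@H:5]12`. As drawn, from left to right, this step is a [2+2] cycloaddition of a ketene with an alkene to a cyclobutanone.

On the ketene side, C4 carries two groups, a methyl group and a methyl ester group, and it is joined by a double bond to C6. C6 carries a double-bonded oxygen and has no other substituent. On the alkene side, the partner is cyclobutene, a ring of four carbons. C3 and C5 are its two alkene carbons, joined to each other by the double bond, and each of them carries one hydrogen and one methylene group. The two methylene groups are bonded to each other and complete that ring.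

Now the changes. Two bonds form, one from each end of the alkene to the ketene: C4-C5 forms, joining the substituted ketene carbon to C5, and C6-C3 forms, joining the carbonyl carbon to C3. C4-C6 drops to a single bond, and C3-C5 drops to a single bond. Nothing breaks outright, and the oxygen on C6 stays double-bonded to it.

What is new in the product is a second four-membered ring, made of C4, C6, C3 and C5, which shares the C3-C5 edge with the old ring. C4 now bears the methyl group, the ester group, C5 and C6, and C6 is a ketone carbon within the new ring. C4, C3 and C5 are drawn as stereocentres.

B3LYP-D3(BJ)/def2-SVP, gas phase, for energies, geometries and harmonic frequencies alike; in this class two molecules meet at the saddle point, and both barriers count from the separated molecules. The energy that vibrations keep at absolute zero, the zero-point energy, differs between starting point and saddle point: that difference is added. This reaction's barrier: 14.2 kcal/mol in electronic energy, 15.8 kcal/mol with zero-point energy; the correction is +1.6 kcal/mol. 86 reactions counted for the class: a median correction of +1.4 kcal/mol, four in five between +0.9 kcal/mol and +1.9 kcal/mol. For a further reaction of the class: its electronic barrier plus 1.4 kcal/mol, margin 0.5 kcal/mol: enough in at least four of five counted reactions. 14.2 kcal/mol plus 1.4 kcal/mol makes 15.6 kcal/mol; computed: 15.8 kcal/mol; the gap, 0.2 kcal/mol, lies inside the margin.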